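Start with what is drawn. The reactant `N#Cc1ccc([C:9]([S:3][CH2:8][CH:5]=[CH2:2])=[CH2:7])cc1` has sulfur S3 tied on one side to the allyl methylene C8 and on the other to the vinyl carbon C9. C9 also carries the cyanophenyl ring and the terminal methylene C7. The allyl arm runs from C8 through C5 to the terminal methylene C2. C7, C2 and C8 bear hydrogens only. The product `N#Cc1ccc([C:9](=[S:3])[CH2:7][CH2:2][CH:5]=[CH2:8])cc1` is a thioketone with the cyanophenyl ring still on C9.

Written out, the change is `N#Cc1ccc([C:9]([S:3][CH2:8][CH:5]=[CH2:2])=[CH2:7])cc1>>N#Cc1ccc([C:9](=[S:3])[CH2:7][CH2:2][CH:5]=[CH2:8])cc1`. C7-C2 forms and S3-C8 breaks. C9-S3 rises to a double bond, and so does C8-C5. C7-C9 drops to a single bond, as does C5-C2. The six reacting atoms C7, C9, S3, C8, C5 and C2 make up the ring of the transition state. The bonds are the same whichever way that ring is shaped, and the two paths go by the names boat and chair.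

What would one say from the structures alone? The forecaster reasoned that a chair would keep the two three-atom fragments staggered, while a boat should force eclipsing and contacts across the ring. It thought that the boat would also bring the lone pairs on S3 nearer to the developing double bonds. The forecaster argued that the long bonds to the soft sulfur atom should shrink the gap between the two shapes, but it expected that they would not remove that gap. The cyanophenyl group on C9 was expected to help both shapes alike, and the unsubstituted ends C7, C2 and C8 should penalise neither. The forecaster expected that the chair path would have the lower barrier.

A word on conventions: energies are given in electronic energy at ωB97M-V/def2-TZVP//B3LYP-D3(BJ)/def2-SVP in the gas phase, unless something else is named, and a barrier is counted from the reactant at its lowest located minimum. On the ordering, the blind forecast that the chair path would have the lower barrier holds: the barrier in electronic energy above the reactant at its lowest located minimum at ωB97M-V/def2-TZVP//B3LYP-D3(BJ)/def2-SVP in the gas phase on the chair path, 25.5 kcal/mol, is lower than that on the boat path, 32.3 kcal/mol. The blind forecast of 4.0 kcal/mol for the gap by which the chair path would lie below the other, both barriers taken in electronic energy above the reactant at its lowest located minimum at ωB97M-V/def2-TZVP//B3LYP-D3(BJ)/def2-SVP in the gas phase, came out 2.8 kcal/mol too small.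

Put as a difference, the barrier in electronic energy above the reactant at its lowest located minimum at ωB97M-V/def2-TZVP//B3LYP-D3(BJ)/def2-SVP in the gas phase of the boat path lies 6.8 kcal/mol above that of the chair path. In the calculation, the chair path is favoured over the boat path, of the paths computed. The two ends of the reaction say this much: the reaction energy in electronic energy between the separate, relaxed molecules of the two sides at ωB97M-V/def2-TZVP//B3LYP-D3(BJ)/def2-SVP in the gas phase on the chair path, -1.7 kcal/mol, and that on the boat path, -1.1 kcal/mol, are about the same.

What sets the two saddle points apart? For the bonds, by bond order is meant the Wiberg bond order in the IAO basis, at B3LYP-D3(BJ)/def2-SVP. At the boat, C7-C2 has covered 39% of the way to its product bond order at the boat transition state, and S3-C8 has covered 56% of the way to its product bond order. At the chair, C7-C2 has covered 47% of the way to its product bond order at the chair transition state, and S3-C8 has covered 47% of the way to its product bond order. Averaged over both bonds, the mean share of their change in bond order that the two forming and breaking bonds have made at the chair transition state, 47%, and that at the boat transition state, 48%, are about the same, and the transition state is central in both paths. As for how evenly the two bonds share the change, the synchronicity at the chair transition state, 1.00, is larger than that at the boat transition state, 0.82.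

The geometries have energies of their own as well: the barrier in electronic energy above the reactant at its lowest located minimum at B3LYP-D3(BJ)/def2-SVP in the gas phase on the chair path, 18.7 kcal/mol, is lower than that on the boat path, 24.2 kcal/mol.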